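The reaction `C[C@@H:5]1[C:8](c2ccc(Cl)cc2)=[CH:3][CH2:4][S:1]1(=O)=O>>C/[CH:5]=[C:8](\c1ccc(Cl)cc1)[CH:3]=[CH2:4].O=[S:1]=O` starts from a ring whose substituents can be read off the drawing. C5 bears a methyl group and one hydrogen and is a stereocentre; it is bonded to S1 and to C8. C8 bears a para-chlorophenyl group and is doubly bonded to C3. C3 bears one hydrogen, and C4 is a methylene carbon bonded to C3 and to S1. S1 carries two oxygens, each doubly bonded. The reactant is thus a five-membered cyclic sulfone. Going round the ring from S1 through C5, C8, C3 and C4, the two carbons flanking sulfur are saturated and the two in between form the alkene. Across the arrow, two bonds break, C5-S1 and C4-S1, and S1 leaves with both its oxygens as `O=S=O`. No new bond joins atoms that were apart. The four carbons stay joined as a chain, and the bonding along it changes: C5-C8 rises to a double bond, C3-C4 rises to a double bond, and C8-C3 drops to a single bond. The para-chlorophenyl group stays on C8 and the methyl group stays on C5, so the diene `[CH2:4]=[CH:3]/[C:8](=[CH:5]/C)c1ccc(Cl)cc1` carries both on the double bond C5-C8, while C3-C4 is its terminal vinyl unit. C5 is an alkene carbon in the diene, and its stereocentre is gone. The two sulfur-bound carbons of the reactant are unlike: C5 carries the methyl group and stands next to C8, whereas C4 carries only hydrogens and stands next to C3. How high is the saddle point that links this ring to the two products?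

Each number in a solvent rests on single points at the gas-phase geometries, in electronic energy at B3LYP-D3(BJ)/def2-SVP, and is set against the gas phase; the barrier is counted from the minimum at the reactant end of the path; up to 0.5 kcal/mol counts as about the same. The calculation gives this extrusion a barrier of 19.7 kcal/mol in the gas phase. In the conductor-like model acetonitrile raises the barrier by 1.7 kcal/mol and toluene raises it by 1.0 kcal/mol. In SMD acetonitrile raises the barrier by 1.8 kcal/mol and toluene raises it by 0.9 kcal/mol. The conductor-like model and SMD lie within 0.5 kcal/mol of each other in the barrier, for each solvent. The charges are IAO charges. The labelled atoms are, as drawn, the ring sulfur S1 and the four ring carbons C3, C4, C5 and C8: at them C5-S1 and C4-S1 break, C5-C8 and C3-C4 rise to double bonds, and C8-C3 drops to a single bond. The labelled atoms bear 0.61 e less charge, whatever its sign, at the transition state than at the reactant end of the path. In every 100 steps computed alike whose labelled atoms bear over 0.10 e less charge, signs aside, at the transition state, acetonitrile in the conductor-like model lowers the barrier in 31, raises it in 34 and leaves it about the same in 35: this step belongs to the 34 with the higher barrier; in SMD acetonitrile raises this step's barrier. B3LYP-D3(BJ)/def2-SVP puts this step's gas-phase barrier too low: on the same geometries ωB97M-V/def2-TZVP gives 32.7 kcal/mol.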